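Read the groups at the reacting atoms off the drawing: `CN(C)[C:6]([O:1][CH2:2][C:7](C1CC1)=[CH2:3])=[S:5]>>CN(C)[C:6](=[O:1])[S:5][CH2:3][C:7](C1CC1)=[CH2:2]`. As drawn, from left to right, this step is a [3,3] rearrangement of an O-allylic thiono compound to the S-allylic thiolo compound, drawn as one step. What do you have on the left? A thiocarbamate: C6 bears a dimethylamino group, a double bond to S5 and a single bond to O1. O1 carries the methylene carbon C2, and C2 is joined to C7. C7 bears a cyclopropyl group and a double bond to C3, a terminal methylene carbon. And on the right? A thiocarbamate again: S5 carries the methylene carbon C3, and C2 is now the terminal methylene carbon. Which bonds differ? S5-C3 is the new bond, and O1-C2 is lost. C6-O1 rises to a double bond, while S5-C6 drops to a single bond. In the allylic chain, C2-C7 rises to a double bond and C7-C3 drops to a single bond. What sits at the two ends of that chain? Two hydrogens on C2 and two on C3; the one substituent of the chain is the cyclopropyl group on its middle carbon, C7. The geometries come from B3LYP-D3(BJ)/def2-SVP and stay the same at both levels; reaction energies are differences between the reactant and the product, each at its lowest located minimum; the energies are electronic, in the gas phase. From B3LYP-D3(BJ)/def2-SVP to B3LYP-D3(BJ)/def2-TZVP this step's reaction energy goes from -11.9 kcal/mol to -14.4 kcal/mol; that is a shift of -2.5 kcal/mol. In this class, with 367 steps counted, the same change of level shifts the reaction energy by -2.3 kcal/mol in the median, by -2.7 kcal/mol to -1.8 kcal/mol in eight of ten; among those counted, this step lies inside that span. As to a further step of the class, the reaction energy at B3LYP-D3(BJ)/def2-TZVP is estimated as the one at B3LYP-D3(BJ)/def2-SVP less 2.3 kcal/mol, usually to within 0.5 kcal/mol, that span's farthest reach from its median; the margin tells how well the one level can stand in for the other in this class, not how accurate either is. On this step: -11.9 kcal/mol less 2.3 kcal/mol gives -14.2 kcal/mol, against -14.4 kcal/mol at B3LYP-D3(BJ)/def2-TZVP, 0.2 kcal/mol away, inside the margin; the rule aside, 2.5 kcal/mol separates the value at B3LYP-D3(BJ)/def2-SVP from the value at B3LYP-D3(BJ)/def2-TZVP.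

How often such an estimate holds was counted on some computed cases of the class; for further cases it may hold less often.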